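Given `[O:1]=[CH:5][NH2:7].C1C[CH2:3][CH2:8][NH:9]1>>C(C[CH2:3][CH:5]([OH:1])[NH2:7])[N:9]=[CH2:8]`, with C5-C3 and O1-H9 to be made and C3-C8 and N9-H9 to be broken, what barrier does the step have at two levels of theory, and what is to be allowed for on a next step of its class?

The steps of one class all share one pattern of changing bonds between the same elements; in this step a carbon-carbon bond forms, a hydrogen-oxygen bond forms, a carbon-carbon bond breaks, a hydrogen-nitrogen bond breaks, a carbon-nitrogen single bond becomes a double bond and a carbon-oxygen double bond becomes a single bond; the members are steps that start from two molecules, taken from a public data set and computed anew. The sorting looks at the changing bonds and at which of them share an atom, at nothing beyond in the molecules; the members hold up to 10 non-hydrogen atoms.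

The molecule `[NH2:7][CH:5]=[O:1]` is formamide: C5 carries a double bond to O1, an amino group on N7 and one hydrogen. The molecule `[CH2:3]1CC[NH:9][CH2:8]1` is pyrrolidine, a saturated five-membered ring with N9 as its one nitrogen. N9 carries H9 and is bonded to the ring methylene C8, and C8 is bonded to the ring methylene C3. C3-C8 lies inside the ring, so the ring opens when this bond breaks. C3 is then joined to the formamide carbon through the new bond C5-C3, while H9 passes from N9 to O1. C8-N9 rises to a double bond and C5-O1 drops to a single bond. At the saddle point, six of the seven named atoms form a ring and the remaining one lies outside it. The product is an open chain: C5 now bears a hydroxyl group, the amino group, one hydrogen and C3, and three methylene carbons link C5 to N9, which is double-bonded to the methylene end C8.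

Both barriers are electronic energies in the gas phase, counted from the separated molecules, on geometries from B3LYP-D3(BJ)/def2-SVP. This step's barrier is 75.7 kcal/mol at M06-2X/def2-TZVP and 77.3 kcal/mol at ωB97M-V/def2-TZVP: it moves by +1.6 kcal/mol. Over 98 steps of the class, computed alike, that change has a median of +1.6 kcal/mol; its middle eight tenths run from +0.6 kcal/mol to +2.7 kcal/mol: this step lies inside that span. The rule to carry over to a next step of this class computed alike: barrier at M06-2X/def2-TZVP plus the class's median gives the barrier at ωB97M-V/def2-TZVP, within 1.1 kcal/mol for eight of ten or more of the steps counted. Taken as it is, this step's barrier at M06-2X/def2-TZVP misses the one at ωB97M-V/def2-TZVP by 1.6 kcal/mol; adding the median gives 77.3 kcal/mol and leaves 0.0 kcal/mol: within the allowance. This step is itself among the 98 steps counted.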